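Let us put both molecules on the board and read them as drawn. The first is `Fc1ccc([N:6]=[N+:3]=[N-:8])cc1`, an azide on a benzene ring that carries fluorine opposite the azide. N6 is the nitrogen bonded to the ring carbon, N3 is the middle nitrogen with the formal positive charge, and N8 is the terminal nitrogen with the formal negative charge. The second is `C[C:5]#[C:9]C=O`, an alkyne with a different group at each end. C5 bears a methyl group, and C9 bears the aldehyde group.

The product is `C[c:5]1[n:8][n:3][n:6](-c2ccc(F)cc2)[c:9]1C=O`. We see a five-membered ring made of three nitrogens and two carbons. The fluorophenyl group still sits on N6, the methyl group still sits on C5, and the aldehyde group still sits on C9. Reading across the arrow, N6-C9 forms and N8-C5 forms. In this orientation the aryl-bearing nitrogen ends up next to the aldehyde-bearing carbon, and the terminal nitrogen ends up next to the methyl-bearing carbon. The triple bond of the alkyne is drawn in the product as a ring bond between C9 and C5.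

That leaves us with questions which the drawing leaves open. Does the path run in one stage or does it pause at an intermediate? Where along the bond changes does the transition state lie? How far has each of the two new bonds come there? And how high is the climb?

We need conventions before we walk along the path. For the bonds, bond orders are Wiberg bond orders in the IAO basis and charges are IAO charges. For the energies, energies are given in electronic energy at B3LYP-D3(BJ)/def2-SVP in the gas phase, unless something else is named, and a barrier is counted from the complex of the two partners.

On the shape of the path, the calculation finds that the path has a single stage.

We start at the reactant end and look at the two gaps, from N6 to C9 and from N8 to C5. There, 1% into the stretch of the path in which the bonds change, the electronic energy at B3LYP-D3(BJ)/def2-SVP in the gas phase stands at 11.4 kcal/mol above the complex of the two partners; N6-C9 is 2.49 Å long (bond order 0.07), N8-C5 is 2.50 Å long (0.07).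

Now we move on to the top of the profile and keep our eyes on the same two distances and their bond orders. In the computed path, 30% into that stretch the energy stands at 18.2 kcal/mol; N6-C9 is 2.24 Å long (bond order 0.25), N8-C5 is 2.11 Å long (0.32).

Where does that put the saddle point within the bond changes? By the bond orders, judged by how far the bond changes have come, the transition state is early.

Which of the two new bonds has come further at that point? Here N8-C5 and N6-C9 are about equally far along at the transition state.

What remains is the height of the climb. The geometry's own level yields a barrier of 18.2 kcal/mol in electronic energy above the complex of the two partners at B3LYP-D3(BJ)/def2-SVP in the gas phase. A single-point energy on the same geometries returns a barrier of 22.0 kcal/mol in electronic energy above the complex of the two partners at ωB97M-V/def2-TZVP//B3LYP-D3(BJ)/def2-SVP in the gas phase.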